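`C/[CH:3]=[CH:2]/CC#N.Fc1c(F)c(F)c([C:6](=[O:9])[O:5][OH:8])c(F)c1F`

Let us put one position on the board, the group on C6, and try four groups there: pentafluorophenyl, 3-cyanophenyl, 4-chlorophenyl and 3,5-difluorophenyl. Everything else stays the same from member to member. We write one case out in full and go through it slowly: `C/[CH:3]=[CH:2]/CC#N.Fc1c(F)c(F)c([C:6](=[O:9])[O:5][OH:8])c(F)c1F>>C[C@@H:3]1[C@@H:2](CC#N)[O:8]1.Fc1c(F)c(F)c([C:6]([OH:9])=[O:5])c(F)c1F`.

The alkene `C/[CH:3]=[CH:2]/CC#N` is common to all four. C3 carries a methyl group, C2 carries a cyanomethyl group, and a double bond joins the two carbons. Its partner in this case is the peroxy acid `Fc1c(F)c(F)c([C:6](=[O:9])[O:5][OH:8])c(F)c1F`. Let us walk along that chain. C6 bears the benzene ring, it has a double bond to O9 and a single bond to O5, O5 is joined to O8, and O8 holds H8.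

What has to change? O8 has to part from O5 and bind both alkene carbons. C3-O8 forms, C2-O8 forms, and O8-O5 breaks. The hydrogen has its own journey: O8-H8 breaks and H8-O9 forms. Three bonds form and two break, all in the same step. As drawn, C3-C2 drops to a single bond, C6-O9 drops to a single bond, and O5-C6 rises to a double bond. On the right of the arrow we have `C[C@H]1O[C@@H]1CC#N`, which holds a three-membered ring, and the acid `O=C(O)c1c(F)c(F)c(F)c(F)c1F`.

Now the differences. We write the other three partners beneath the first: `N#Cc1cccc([C:6](=[O:9])[O:5][OH:8])c1`, `[O:9]=[C:6]([O:5][OH:8])c1ccc(Cl)cc1` and `[O:9]=[C:6]([O:5][OH:8])c1cc(F)cc(F)c1`. Every change sits on the benzene ring, and the ring is attached at C6. The atoms that exchange bonds carry the same labels throughout, and the varied groups stand outside that set.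

We can sort the members by where the ring substituents stand relative to the ring carbon that holds C6. The 3-cyanophenyl and 3,5-difluorophenyl members carry their groups meta to that carbon, one group in the former and two in the latter. The 4-chlorophenyl member has a single group para to it. The pentafluorophenyl member has a fluorine on every free ring carbon, and it alone has groups ortho to that carbon.

So we have four drawings and one set of bond changes. How high is the barrier for each member? And which other quantity moves from member to member along with it? We take these one at a time.

Let us fix the ground before any number: the level here is ωB97M-V/def2-TZVP//B3LYP-D3(BJ)/def2-SVP in the gas phase and the kind of energy electronic energy, save where another is named; a barrier is measured from the separated molecules. We set neighbours side by side, and the barrier in electronic energy above the separated molecules at ωB97M-V/def2-TZVP//B3LYP-D3(BJ)/def2-SVP in the gas phase for the pentafluorophenyl member, 20.6 kcal/mol, and that for the 3-cyanophenyl member, 21.4 kcal/mol, are about the same. The other pair goes beneath them: the barrier in electronic energy above the separated molecules at ωB97M-V/def2-TZVP//B3LYP-D3(BJ)/def2-SVP in the gas phase for the 4-chlorophenyl member, 22.6 kcal/mol, and that for the 3,5-difluorophenyl member, 21.8 kcal/mol, are about the same. Across the series the calculation has a range of 2.0 kcal/mol between the lowest and the highest value of the barrier in electronic energy above the separated molecules at ωB97M-V/def2-TZVP//B3LYP-D3(BJ)/def2-SVP in the gas phase in the series. Next to it we write a range of 1.8 kcal/mol between the lowest and the highest value of the barrier in electronic energy above the separated molecules at B3LYP-D3(BJ)/def2-SVP in the gas phase in the series.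

Does the reaction energy move from member to member along with the barrier? In rising order of the reaction energy in electronic energy between the separate, relaxed molecules of the two sides at ωB97M-V/def2-TZVP//B3LYP-D3(BJ)/def2-SVP in the gas phase: the 3-cyanophenyl member, -52.8 kcal/mol, and the pentafluorophenyl member, -52.7 kcal/mol, and the 3,5-difluorophenyl member, -52.6 kcal/mol, and the 4-chlorophenyl member, -52.2 kcal/mol, about the same.

Next we leave the two sides of the arrow and turn to the saddle point itself. By bond order is meant the Wiberg bond order in the IAO basis, by charge the IAO charge, at B3LYP-D3(BJ)/def2-SVP. Where on the path does the saddle point lie? The transition state is early in all four members.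

What share of the bond change is done at that point, member by member? The several forming and breaking bonds have made 26% of their change in bond order on average at the transition state of the pentafluorophenyl member, and the several forming and breaking bonds have made 27% of their change in bond order on average at the transition state of the 3-cyanophenyl member. For the remaining pair, the several forming and breaking bonds have made 28% of their change in bond order on average at the transition state of the 4-chlorophenyl member, and the several forming and breaking bonds have made 27% of their change in bond order on average at the transition state of the 3,5-difluorophenyl member.

Which bonds have come further than which? We take the member with the ortho fluorines. At the transition state of the pentafluorophenyl member, O8-H8 is less advanced than C2-O8, and at the transition state of the pentafluorophenyl member, H8-O9 is less advanced than O8-O5. Now we turn to the member with one group para to the ring carbon and ask about the same bonds. At the transition state of the 4-chlorophenyl member, C2-O8 is further along than O8-H8, and at the transition state of the 4-chlorophenyl member, H8-O9 is less advanced than O8-O5.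

How evenly do the bonds change? The calculation assigns a synchronicity of 0.72 at the transition state of the pentafluorophenyl member and a synchronicity of 0.73 at the transition state of the 3-cyanophenyl member. The other two stand at a synchronicity of 0.75 at the transition state of the 4-chlorophenyl member and a synchronicity of 0.74 at the transition state of the 3,5-difluorophenyl member.

Now a length. We look at the two bonds that break, O8-H8 and O8-O5. The optimised structures have lengths of 1.01 Å for O8-H8 and 1.82 Å for O8-O5 at the transition state of the pentafluorophenyl member and lengths of 1.01 Å for O8-H8 and 1.82 Å for O8-O5 at the transition state of the 3-cyanophenyl member. Beside them stand lengths of 1.02 Å for O8-H8 and 1.83 Å for O8-O5 at the transition state of the 4-chlorophenyl member and lengths of 1.01 Å for O8-H8 and 1.83 Å for O8-O5 at the transition state of the 3,5-difluorophenyl member.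

One quantity remains on our list, the charge on the oxygen that gives up O8. What does O5 carry at the saddle point in each member? The computed values begin with -0.32 e on O5 at the transition state of the pentafluorophenyl member and -0.34 e on O5 at the transition state of the 3-cyanophenyl member. Then come -0.35 e on O5 at the transition state of the 4-chlorophenyl member and -0.34 e on O5 at the transition state of the 3,5-difluorophenyl member.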